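`C[CH2:3][OH:9].COC(=O)C[C@H](C)[CH:8]=[O:2]>>C[CH:3]=[O:9].COC(=O)C[C@H](C)[CH2:8][OH:2]`

`C[CH2:3][OH:9].C[C@H](c1ccccn1)[CH:8]=[O:2]>>C[CH:3]=[O:9].C[C@H](c1ccccn1)[CH2:8][OH:2]`

One class holds both reactions shown: taken from left to right as drawn, either one is an uncatalysed transfer of two hydrogens from an alcohol to a carbonyl group.

Same in both: ethanol stands on the left-hand side, acetaldehyde on the right-hand side, and the bonds that form and break carry the same labels. The right-hand side has H3-C8 and H9-O2, which the left-hand side lacks; H3-C3 and O9-H9 are gone. C3-O9 rises to a double bond, and C8-O2 drops to a single bond. The second molecule on the left of each reaction is an aldehyde, with C8 as its carbonyl carbon and O2 as its carbonyl oxygen; on the right it is a primary alcohol, with the former H3 on C8 and the former H9 on O2.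

The members differ in one group, on the carbon bonded to C8. In the (methoxycarbonyl)methyl member, that group is a methylene carrying the ester group. In the 2-pyridyl member, it is a pyridine ring, joined through the ring carbon next to its nitrogen. The group has the same place on both sides of each reaction: one carbon lies between it and C8, so it stands next to a reacting atom's neighbour position, in the molecule that holds C8 and O2.

Reaction energies are ranked with their signs, the more negative being the lower, and not ranked at 1.0 kcal/mol or less apart; for both members the reaction energy is taken between the separate, relaxed molecules of the two sides, right-hand side less left-hand side; what is compared throughout is the electronic reaction energy in the gas phase; the four numbers rest on the structures optimised at B3LYP-D3(BJ)/def2-SVP.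

Taken at M06-2X/def2-TZVP, the reaction energy is -2.1 kcal/mol in the (methoxycarbonyl)methyl member's case and -3.7 kcal/mol in the 2-pyridyl member's: a difference of 1.6 kcal/mol, and the 2-pyridyl member lies lower.

The (methoxycarbonyl)methyl member's reaction energy at ωB97M-V/def2-TZVP amounts to -2.0 kcal/mol, the 2-pyridyl member's to -3.9 kcal/mol: a difference of 1.9 kcal/mol, and the 2-pyridyl member lies lower.

The 2-pyridyl member's reaction energy less the (methoxycarbonyl)methyl member's equals the energy of an exchange on paper, in which the 2-pyridyl member's reaction runs forwards and the (methoxycarbonyl)methyl member's backwards.

The step from M06-2X/def2-TZVP to ωB97M-V/def2-TZVP changes the reaction energy of the (methoxycarbonyl)methyl member by +0.1 kcal/mol and that of the 2-pyridyl member by -0.2 kcal/mol; the difference reads -1.6 kcal/mol at M06-2X/def2-TZVP and -1.9 kcal/mol at ωB97M-V/def2-TZVP and so changes by 0.3 kcal/mol.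

For this class the count runs over 249 pairs, which draw on 225 reactions: this change of level shifts a reaction energy by 0.2 kcal/mol and the difference within a pair by 0.2 kcal/mol, median sizes; in eight pairs out of ten the difference changes by at most 0.4 kcal/mol; for the 154 pairs that can be ranked at M06-2X/def2-TZVP, the ranking at ωB97M-V/def2-TZVP is the same in 150, reversed in none and too close to call in 4; this pair was itself counted.

Looking ahead to the next pair of this class, the difference at M06-2X/def2-TZVP is kept as the estimate at ωB97M-V/def2-TZVP, with 0.4 kcal/mol either way covering eight cases out of ten; the ranking is kept in 150 of 154 ranked pairs; here the difference is no steadier than a single reaction energy, whose median shift is 0.2 kcal/mol against 0.2 kcal/mol; the accuracy of either level is not what these counts test.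

This pair: a change of 0.3 kcal/mol in the difference, within the 0.4 kcal/mol that covers eight pairs in ten; and the 2-pyridyl member keeps the lower reaction energy from M06-2X/def2-TZVP to ωB97M-V/def2-TZVP.

How often such an estimate holds was counted on some computed cases of the class; for further cases it may hold less often.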